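How high is the barrier of this step, and what does that number count from?

Start with the groups on the drawing: `CCC=[C:2]=[O:4].O=[C:1]=[CH:7]F>>CC/C=[C:2]1\[O:4][C:1](=O)[C@@H:7]1F`. C2 is the central carbon of one ketene, double-bonded to O4 and to a carbon bearing an ethyl group. C1 is the central carbon of the other ketene and keeps its own oxygen, while its neighbour C7 carries the fluorine and one hydrogen. C7-C2 forms and C1-O4 forms. C7-C1 drops to a single bond and C2-O4 drops to a single bond. The product holds a four-membered ring with an exocyclic double bond.

As drawn, from left to right, this step is a [2+2] cycloaddition of two ketenes to a 4-alkylidene beta-lactone (the diketene type).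

From the structures alone, the forecaster judged that this step would be accessible on heating without a catalyst, but not fast. It reasoned that the fluorine would ease the climb a little and that the ethyl group would add slightly to it. For the overall energy, the forecaster reasoned that two cumulene pi bonds would be traded for two sigma bonds and a conjugated enol ester. The forecaster argued that the four-membered ring would take part of that gain back, and that the net would stay clearly downhill.

Now let us put energies on the step. Unless something else is named, an energy here is an electronic energy at ωB97M-V/def2-TZVP on geometries from B3LYP-D3(BJ)/def2-SVP in the gas phase, and a barrier is counted from the separated molecules. The calculation gives a 14.4 kcal/mol barrier in electronic energy above the separated molecules at ωB97M-V/def2-TZVP//B3LYP-D3(BJ)/def2-SVP in the gas phase. The blind forecast of 27.0 kcal/mol for the barrier in electronic energy above the separated molecules at ωB97M-V/def2-TZVP//B3LYP-D3(BJ)/def2-SVP in the gas phase came out 12.6 kcal/mol too high.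

The count can also start elsewhere. That start gives a 16.9 kcal/mol barrier in electronic energy above the complex of the two partners at ωB97M-V/def2-TZVP//B3LYP-D3(BJ)/def2-SVP in the gas phase. The distance between the two zeros can be read at the level of the geometries too. Counted from the complex of the two partners the barrier in electronic energy at B3LYP-D3(BJ)/def2-SVP in the gas phase is 4.3 kcal/mol higher than counted from the separated molecules. Keep basis-set superposition in mind: with a double-zeta basis, partners that sit close use each other's basis functions, so the complex and the saddle point both come out a few kcal/mol too low relative to the separated molecules.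

Next, keep the geometries fixed and change only the method that supplies the energy. The barrier in electronic energy above the separated molecules in the gas phase, always with the saddle point and the minima on both sides as optimised at B3LYP-D3(BJ)/def2-SVP, comes to 12.6 kcal/mol at B3LYP-D3(BJ)/def2-SVP, 14.0 kcal/mol at B3LYP-D3(BJ)/def2-TZVP, 13.0 kcal/mol at M06-2X/6-31G(d), 10.5 kcal/mol at PBE0-D3(BJ)/def2-SVP and 14.4 kcal/mol at ωB97M-V/def2-TZVP. Take each of these in turn against the starting method. Set against B3LYP-D3(BJ)/def2-SVP, B3LYP-D3(BJ)/def2-TZVP//B3LYP-D3(BJ)/def2-SVP raises the barrier, counted from the separated molecules, by 1.4 kcal/mol, both in electronic energy in the gas phase. Set against B3LYP-D3(BJ)/def2-SVP, M06-2X/6-31G(d)//B3LYP-D3(BJ)/def2-SVP moves the barrier, counted from the separated molecules, by 0.4 kcal/mol, which counts as about the same, both in electronic energy in the gas phase. Set against B3LYP-D3(BJ)/def2-SVP, PBE0-D3(BJ)/def2-SVP//B3LYP-D3(BJ)/def2-SVP lowers the barrier, counted from the separated molecules, by 2.0 kcal/mol, both in electronic energy in the gas phase.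

That leaves the place where the step leads. The step shows a reaction energy of -36.1 kcal/mol in electronic energy between the minima at the two ends of the path at B3LYP-D3(BJ)/def2-SVP in the gas phase. It also has a reaction energy of -38.5 kcal/mol in electronic energy between the minima at the two ends of the path at ωB97M-V/def2-TZVP//B3LYP-D3(BJ)/def2-SVP in the gas phase. The two sides give a reaction energy of -41.1 kcal/mol in electronic energy between the separate, relaxed molecules of the two sides at ωB97M-V/def2-TZVP//B3LYP-D3(BJ)/def2-SVP in the gas phase. The blind forecast of -22.0 kcal/mol for the reaction energy in electronic energy between the separate, relaxed molecules of the two sides at ωB97M-V/def2-TZVP//B3LYP-D3(BJ)/def2-SVP in the gas phase came out 19.1 kcal/mol too high.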